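I start where the forecaster started. The forecaster pictured the three nitrogens laying themselves across the triple bond and closing a ring in one pass.

Let me fix the names before I go on: partner A is `CC[N:7]=[N+:9]=[N-:5]`, which bears N5, N7 and N9, and partner B is `[CH:6]#[C:8]B(OC)OC`, which bears C6 and C8. The drawn product is `CC[n:7]1[n:9][n:5][cH:6][c:8]1B(OC)OC`, a five-membered ring. N7 carries the ethyl group. C8 carries the boron with its two methoxy groups. C6 carries only a hydrogen. Reading the drawings, N7-C8 forms and N5-C6 forms. No bond is drawn as broken.

Now the forecaster's chain of thought, step by step. The forecaster reasoned that the empty orbital on boron would pull electron density out of the triple bond. It reasoned that this pull would make the remote carbon the more electrophilic end. The forecaster mistakenly thought the terminal nitrogen would carry the larger share of the donor orbital of the dipole; in an azide that share lies on the substituted nitrogen. On the forecaster's premise, the contact between the terminal nitrogen and the remote carbon should be the shorter of the two at the saddle point. The contact between the ethyl-bearing nitrogen and the boron-bearing carbon was expected to be the longer one. Both new bonds should still be long against their final ring lengths.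

On the barrier, the forecaster argued that two linear fragments would both have to bend, and that this should cost energy. It reasoned that the boron group would take something off that cost. On the look of the saddle point, the forecaster judged that long contacts and an unfinished ring would put it midway along the path.

That is all of the reasoning I carry forward. Now I go through the computed structure, one item at a time.

I take the geometry of the saddle point to begin with. I commit to one bond, then the other. The optimised structure has N7-C8 at 2.30 Å at the transition state. On that distance, the forecast of 2.32 Å for N7-C8 is 0.02 Å longer than the calculated value and counts as a hit. For scale, the closed ring shows N7-C8 at 1.37 Å at the product end of the path.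

Next bond. At the same saddle point I find N5-C6 at 2.00 Å at the transition state. The forecast of 2.20 Å for N5-C6 is 0.20 Å longer than the calculated value. This contact ends as N5-C6 at 1.35 Å at the product end of the path. Side by side, N7-C8 at the transition state, 2.30 Å, is longer than N5-C6, 2.00 Å.

Is it a true saddle point? The frequency analysis yields a single imaginary frequency of 432i cm-1. What moves in that mode? I look at the two contacts: of the stretching of the two forming bonds in the imaginary mode, N5-C6 makes up 74%.

Now the height. I need a convention before I quote any energy: unless something else is named, an energy here is an electronic energy at ωB97M-V/def2-TZVP on geometries from B3LYP-D3(BJ)/def2-SVP in the gas phase, and a barrier is counted from the complex of the two partners. The climb comes out as a barrier in electronic energy above the complex of the two partners at ωB97M-V/def2-TZVP//B3LYP-D3(BJ)/def2-SVP in the gas phase that comes to 22.8 kcal/mol. Regarding this height, the blind forecast of 23.5 kcal/mol for the barrier in electronic energy above the complex of the two partners at ωB97M-V/def2-TZVP//B3LYP-D3(BJ)/def2-SVP in the gas phase lies 0.7 kcal/mol over the calculated value and counts as a hit. The other end of the path I note in passing, with a reaction energy in electronic energy between the minima at the two ends of the path at ωB97M-V/def2-TZVP//B3LYP-D3(BJ)/def2-SVP in the gas phase that comes to -67.1 kcal/mol.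

The remaining question is where along the path the saddle point sits. Lengths alone do not tell me that. I want bond orders, and a word on what they mean here: the bond orders are of Wiberg's kind, in the IAO basis and the charges are IAO charges, at B3LYP-D3(BJ)/def2-SVP. The two new contacts show an N7-C8 bond order of 0.24 at the transition state and an N5-C6 bond order of 0.40. The triple bond of partner B keeps a C8-C6 bond order of 2.47. In partner A I read an N9-N5 bond order of 2.05. How far is that toward the ring? In the calculation, the two forming bonds have made 24% of their change in bond order on average. With that number in hand I turn to the position, and the blind forecast that the transition state would be central does not hold: this is an early transition state.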